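`[H]/[N:6]=[C:3](/[C:9](N)=[C:8](C)C)[NH2:1]`

The bond to make is C8-N1 and the bond to break is C3-N1, in `[H]/[N:6]=[C:3](/[C:9](N)=[C:8](C)C)[NH2:1]>>C[C:8](C)([C:9](N)=[C:3]=[NH:6])[NH2:1]`. The steps of its class are taken from two public data sets and computed anew: those in which the same pattern of bonds between the same elements forms, breaks and changes in order.

The starting molecule is a small open-chain amidine with five carbons and three nitrogens. C3 is the amidine carbon: it carries the amino nitrogen N1, the imine nitrogen N6 through a double bond, and C9 through a single bond. N1 bears two hydrogens and N6 bears one. C9 carries a second amino group, which has no label, and is joined to C8 by a double bond. C8 carries two methyl groups and no hydrogen. Both sides of the reaction are neutral, and one molecule turns into an isomer of itself, with no second partner drawn.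

N1 is bonded to C3 in the reactant and to C8 in the product, at the other end of the chain C3, C9, C8. C3-N1 breaks and C8-N1 forms in the same step. C9-C8 drops to a single bond, and C9-C3 rises to a double bond. C3-N6 is drawn as a double bond on both sides. The product is a ketenimine: C9, C3 and N6 stand in a row joined by two adjacent double bonds, C3 now bears only C9 and N6, and C8 is a saturated carbon bearing N1, C9 and the two methyl groups. At the saddle point N1, C3, C9 and C8 form a ring of four atoms, and C3-N6 lies outside that ring.

Gas phase, electronic energies, barriers from the minimum at the reactant end of the path; the geometries come from B3LYP-D3(BJ)/def2-SVP. 69.1 kcal/mol at M06-2X/def2-TZVP, 67.3 kcal/mol at ωB97M-V/def2-TZVP: this step's barrier moves by -1.8 kcal/mol between the two. Of its class 181 steps are computed alike: for them that move has a median of -1.5 kcal/mol, and eight of ten lie between -2.2 kcal/mol and -0.9 kcal/mol: this step lies inside that span. The barrier at M06-2X/def2-TZVP with the class's median added came within 0.7 kcal/mol of the barrier at ωB97M-V/def2-TZVP in eight of ten or more of these steps: allow for as much on a next step of the class. On this step itself 69.1 kcal/mol with the median added gives 67.6 kcal/mol, 0.3 kcal/mol from the 67.3 kcal/mol at ωB97M-V/def2-TZVP: within that allowance; taken as it is, the barrier at M06-2X/def2-TZVP misses that at ωB97M-V/def2-TZVP by 1.8 kcal/mol; this step is one of the 181 steps counted.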